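Reading `CO[B:7](OC)[CH2:6]/[CH:8]=[CH:9]/Cl.FC[CH:2]=[O:1]>>CO[B:7](OC)[O:1][C@@H:2](CF)[C@@H:9](Cl)[CH:8]=[CH2:6]`, the bonds to make are C9-C2 and B7-O1, and the bond to break is C6-B7. As drawn, from left to right, this step is an allylboration of an aldehyde. On the left stand two molecules. The boron compound `CO[B:7]([CH2:6]/[CH:8]=[CH:9]/Cl)OC` has B7 carrying two methoxy groups and the methylene carbon C6; C6 is joined to C8, and C8 is double-bonded to C9, which bears a chlorine atom and a hydrogen, with the double bond drawn trans. The aldehyde `[O:1]=[CH:2]CF` is fluoroacetaldehyde: C2 carries a hydrogen and a fluoromethyl group and is double-bonded to O1. On the right stands one molecule, `[CH2:6]=[CH:8][C@H:9](Cl)[C@H:2](CF)[O:1][B:7](OC)OC`. In it B7 has three oxygen neighbours, the two methoxy oxygens and O1, and C6 is the terminal methylene of a vinyl group. C8-C6 rises to a double bond, C9-C8 drops to a single bond, and O1-C2 drops to a single bond. C2 bears O1, the fluoromethyl group, C9 and a hydrogen. C9 bears the chlorine, C8, C2 and a hydrogen. C2 and C9 are both stereocentres in the product as drawn.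

By reaction energy is meant the difference between the separate, relaxed molecules of the two sides; the geometries come from B3LYP-D3(BJ)/def2-SVP and stay the same at both levels; the energies are electronic, in the gas phase. From M06-2X/def2-TZVP to ωB97M-V/def2-TZVP this step's reaction energy goes from -48.4 kcal/mol to -46.1 kcal/mol; the shift is +2.3 kcal/mol. Over 98 counted steps of this class, the shift has a median of +2.6 kcal/mol, eight of ten from +2.1 kcal/mol to +3.1 kcal/mol; among those counted, this step lies inside that span. For a further step in this class, the estimate of the reaction energy at ωB97M-V/def2-TZVP is the value at M06-2X/def2-TZVP plus 2.6 kcal/mol; 0.5 kcal/mol is the margin, that span's farthest reach from its median; such a margin covers the move from one level to the other and says nothing of the error left at the second. For this step the rule yields -48.4 kcal/mol plus 2.6 kcal/mol, that is -45.8 kcal/mol; at ωB97M-V/def2-TZVP the calculation gives -46.1 kcal/mol; the difference, 0.3 kcal/mol, is inside the margin.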